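The opening thought on seeing the structures is which ends must meet: `O=C1CC[N+:1](=[CH2:3])[N-:4]1.C[C:2]#[C:7]c1ccccc1Cl>>C[C:2]1=[C:7](c2ccccc2Cl)[CH2:3][N:1]2CCC(=O)[N:4]21`. As drawn, from left to right, this step is a 1,3-dipolar cycloaddition of an azomethine imine to an alkyne. Partner A is `[CH2:3]=[N+:1]1CCC(=O)[N-:4]1`, which bears N1, C3 and N4, and partner B is `C[C:2]#[C:7]c1ccccc1Cl`, which bears C2 and C7. Partner A has a five-membered ring that holds a carbonyl group and two adjacent nitrogen atoms. Outside that ring, C3 is a methylene carbon doubly bonded to N1, and N1 bears the formal positive charge. N4 bears the formal negative charge and stands next to the carbonyl carbon. Partner B is an alkyne in which C2 carries a methyl group and C7 carries a phenyl ring with a chlorine atom ortho to the alkyne. C3-C7 and N4-C2 are the bonds that form. C3-N1 drops to a single bond, and the triple bond C7-C2 becomes a double bond. The drawn product has two five-membered rings that share the nitrogen-nitrogen bond.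

The forecaster pictured a dipole with two different ends. It reasoned that the iminium carbon C3 was the electrophilic end and that the anionic nitrogen N4 was the nucleophilic end. The forecaster assumed, probably mistakenly, that the methyl group made C2 the more electron-rich end of the alkyne; a methyl group usually pushes pi electron density towards the far carbon, here C7. It inferred that N4 would be drawn only weakly to C2. The forecaster thought the main attraction lay between C3 and the aryl-bearing carbon C7. The forecaster expected C3-C7 to be the more developed bond at the transition state and N4-C2 to stay the longer one. Both forming bonds should still be long at that point. The forecaster reasoned that a new carbon-carbon and a new carbon-nitrogen sigma bond in place of two pi bonds should make the step strongly exothermic. The forecaster concluded that the transition state should lie early. The forecaster judged the alkyne an unactivated, sluggish partner for the dipole. It reasoned that disrupting the alkyne pi bond should cost more than disrupting that of an alkene. The forecaster concluded that this cost should show up in the barrier.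

Turning to the calculation, the path has a single stage, with a single imaginary frequency of 358i cm-1. How far apart are the reacting atoms at the saddle point? The optimised structure has a C3-C7 distance of 2.19 Å at the transition state. The forecast of 2.20 Å for C3-C7 came out 0.01 Å too long, which counts as a hit. The nitrogen end shows an N4-C2 distance of 2.24 Å; the forecast of 2.50 Å for N4-C2 came out 0.26 Å too long. The finished ring has a C3-C7 distance of 1.53 Å at the product end of the path and an N4-C2 distance of 1.39 Å.

Distances alone leave open how much bonding exists at the saddle point. By bond order is meant the Wiberg bond order in the IAO basis, by charge the IAO charge, at B3LYP-D3(BJ)/def2-SVP. The computed structure has a bond order of 0.33 for C3-C7 at the transition state and a bond order of 0.27 for N4-C2. The two bonds that give way appear with a bond order of 1.41 for C3-N1 and a bond order of 2.36 for C7-C2. C3-C7 stands at 33% of its change in bond order, and N4-C2 stands at 25% of its change in bond order. The two forming bonds have made 29% of their change in bond order on average, and the blind forecast that the transition state would be early holds: the transition state is early.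

How much charge passes between the two molecules on the way up? Partner A has given up 0.03 e of charge at the transition state, and partner B has taken up 0.03 e of charge at the transition state.

What does it cost to bring the molecules into these shapes? The energies from here on share one footing: the setting, unless another is named: electronic energy, ωB97M-V/def2-TZVP//B3LYP-D3(BJ)/def2-SVP, the gas phase, with a barrier measured from the separated molecules. The dipole needs 11.5 kcal/mol of electronic energy to distort partner A into its transition-state shape at B3LYP-D3(BJ)/def2-SVP in the gas phase. The alkyne needs 13.6 kcal/mol of electronic energy to distort partner B into its transition-state shape at B3LYP-D3(BJ)/def2-SVP in the gas phase. Against these two costs stands an electronic interaction energy of -22.3 kcal/mol between the two distorted partners at the transition state at B3LYP-D3(BJ)/def2-SVP in the gas phase. The 11.5 kcal/mol of electronic energy to distort partner A, the 13.6 kcal/mol of electronic energy to distort partner B and the electronic interaction energy of -22.3 kcal/mol between them add up to the barrier of 2.8 kcal/mol in electronic energy above the separated molecules at B3LYP-D3(BJ)/def2-SVP in the gas phase.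

Which pairing of frontier orbitals lies closer? The gap from the HOMO of partner B to the LUMO of partner A at B3LYP-D3(BJ)/def2-SVP, 4.6 eV, is smaller than the gap from the HOMO of partner A to the LUMO of partner B at B3LYP-D3(BJ)/def2-SVP, 5.1 eV.

Over the whole step, from one side of the drawn reaction to the other, the calculation arrives at a reaction energy that comes to -58.3 kcal/mol in electronic energy between the separate, relaxed molecules of the two sides at ωB97M-V/def2-TZVP//B3LYP-D3(BJ)/def2-SVP in the gas phase. The final figure for the climb to the saddle point is a barrier that comes to 7.7 kcal/mol in electronic energy above the separated molecules at ωB97M-V/def2-TZVP//B3LYP-D3(BJ)/def2-SVP in the gas phase; the blind forecast of 23.0 kcal/mol for the barrier in electronic energy above the separated molecules at ωB97M-V/def2-TZVP//B3LYP-D3(BJ)/def2-SVP in the gas phase came out 15.3 kcal/mol too high.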